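`C[C:7](=[O:3])/[C:1](C)=[C:9](/C)[CH3:5]`

Look at the drawing first. C7 carries the carbonyl oxygen O3 and a methyl group, its neighbour C1 carries another methyl group, and C9, joined to C1 by the double bond, carries a methyl group plus the methyl carbon C5 with its hydrogen H5. Here is the step: `C[C:7](=[O:3])/[C:1](C)=[C:9](/C)[CH3:5]>>C/[C:7]([OH:3])=[C:1](\C)[C:9](C)=[CH2:5]`.

The step drawn here, read from left to right, is a [1,5] sigmatropic shift of hydrogen from a methyl group, cis to the carbonyl group, to the oxygen of an enone or enal, giving a dienol.

Read the changes off the drawing: C5-H5 breaks, H5-O3 forms, C5-C9 rises to a double bond, C1-C7 rises to a double bond, C9-C1 drops to a single bond and C7-O3 drops to a single bond.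

What would you estimate from the structures alone? The forecaster reasoned that H5 had to leave an ordinary methyl carbon. It mistakenly thought that allylic conjugation to the enone would weaken that bond only slightly, whereas an allylic C-H bond is markedly weaker than an ordinary methyl one. The methyl groups on C1, C9 and C7 were expected to make the approach of C5 to O3 somewhat harder.

And the product? The forecaster argued that giving up a strong carbonyl for a carbon-carbon double bond plus a hydroxyl group would cost energy. It also expected a cost from trading a tetrasubstituted alkene for a terminal one. Conjugation in the dienol was expected to repay only part of that. The dienol should therefore lie above the enone.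

Now for numbers, and you need a convention before you can quote one: energies are given in electronic energy at ωB97M-V/def2-TZVP//B3LYP-D3(BJ)/def2-SVP in the gas phase, unless something else is named, and a barrier is counted from the minimum at the reactant end of the path.

How high is the climb? The calculation arrives at a barrier in electronic energy above the minimum at the reactant end of the path at ωB97M-V/def2-TZVP//B3LYP-D3(BJ)/def2-SVP in the gas phase that comes to 28.9 kcal/mol. The blind forecast of 37.0 kcal/mol for the barrier in electronic energy above the minimum at the reactant end of the path at ωB97M-V/def2-TZVP//B3LYP-D3(BJ)/def2-SVP in the gas phase lies 8.1 kcal/mol over the calculated value.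

Is that the barrier, then? It is one barrier of several, so let us change the kind of energy, starting from that bare electronic value. Zero-point energy comes first, with a barrier in electronic energy with zero-point energy above the minimum at the reactant end of the path at ωB97M-V/def2-TZVP//B3LYP-D3(BJ)/def2-SVP in the gas phase that comes to 25.8 kcal/mol. Enthalpy is the next stop, at a barrier in enthalpy above the minimum at the reactant end of the path at ωB97M-V/def2-TZVP//B3LYP-D3(BJ)/def2-SVP in the gas phase that comes to 25.3 kcal/mol.

The free energy of activation is the difference in Gibbs free energy between the saddle point and the reactant minimum, at a given temperature and standard state. What does it come to here? The harmonic treatment yields a barrier in free energy (harmonic, 1 atm) above the minimum at the reactant end of the path at ωB97M-V/def2-TZVP//B3LYP-D3(BJ)/def2-SVP in the gas phase that comes to 27.0 kcal/mol. With the low modes treated after Grimme, you get a barrier in free energy (low modes after Grimme, 1 atm) above the minimum at the reactant end of the path at ωB97M-V/def2-TZVP//B3LYP-D3(BJ)/def2-SVP in the gas phase that comes to 26.4 kcal/mol. The standard state comes last, with a barrier in free energy (harmonic, 1 M) above the minimum at the reactant end of the path at ωB97M-V/def2-TZVP//B3LYP-D3(BJ)/def2-SVP in the gas phase that comes to 27.0 kcal/mol and a barrier in free energy (low modes after Grimme, 1 M) above the minimum at the reactant end of the path at ωB97M-V/def2-TZVP//B3LYP-D3(BJ)/def2-SVP in the gas phase that comes to 26.4 kcal/mol.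

What about the method, with the structures kept as they are? On the geometries optimised at B3LYP-D3(BJ)/def2-SVP, the saddle point's and those of the minima on both sides, the barrier in electronic energy above the minimum at the reactant end of the path in the gas phase comes to 26.2 kcal/mol at B3LYP-D3(BJ)/def2-SVP, 30.2 kcal/mol at B3LYP/6-31G(d), 28.4 kcal/mol at M06-2X/def2-TZVP, 27.9 kcal/mol at ωB97X-D/def2-SVP and 28.9 kcal/mol at ωB97M-V/def2-TZVP. Taken one at a time, going from B3LYP-D3(BJ)/def2-SVP to B3LYP/6-31G(d)//B3LYP-D3(BJ)/def2-SVP, in electronic energy in the gas phase, raises the barrier, counted from the minimum at the reactant end of the path, by 4.0 kcal/mol. Next, going from B3LYP-D3(BJ)/def2-SVP to M06-2X/def2-TZVP//B3LYP-D3(BJ)/def2-SVP, in electronic energy in the gas phase, raises the barrier, counted from the minimum at the reactant end of the path, by 2.2 kcal/mol. The third comparison is this: going from B3LYP-D3(BJ)/def2-SVP to ωB97X-D/def2-SVP//B3LYP-D3(BJ)/def2-SVP, in electronic energy in the gas phase, raises the barrier, counted from the minimum at the reactant end of the path, by 1.7 kcal/mol.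

And what does a surrounding solvent do? Take acetonitrile in two models. Going from the gas phase to a conductor-like polarizable continuum model of acetonitrile at B3LYP-D3(BJ)/def2-SVP, in electronic energy, raises the barrier, counted from the minimum at the reactant end of the path, by 1.1 kcal/mol. In the second model, going from the gas phase to the SMD (solvation model based on density) continuum model of acetonitrile at B3LYP-D3(BJ)/def2-SVP, in electronic energy, moves the barrier, counted from the minimum at the reactant end of the path, by 0.7 kcal/mol, which counts as about the same. Toluene gets the same two treatments. Going from the gas phase to a conductor-like polarizable continuum model of toluene at B3LYP-D3(BJ)/def2-SVP, in electronic energy, moves the barrier, counted from the minimum at the reactant end of the path, by 0.6 kcal/mol, which counts as about the same. Likewise, going from the gas phase to the SMD (solvation model based on density) continuum model of toluene at B3LYP-D3(BJ)/def2-SVP, in electronic energy, moves the barrier, counted from the minimum at the reactant end of the path, by 0.3 kcal/mol, which counts as about the same.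

Where does the step lead? The path ends with a 10.7 kcal/mol reaction energy in electronic energy between the minima at the two ends of the path at B3LYP-D3(BJ)/def2-SVP in the gas phase. The calculation also has a 9.1 kcal/mol reaction energy in electronic energy between the minima at the two ends of the path at ωB97M-V/def2-TZVP//B3LYP-D3(BJ)/def2-SVP in the gas phase. The blind forecast of 12.0 kcal/mol for the reaction energy in electronic energy between the minima at the two ends of the path at ωB97M-V/def2-TZVP//B3LYP-D3(BJ)/def2-SVP in the gas phase lies 2.9 kcal/mol over the calculated value.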